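The step as drawn is `CC/[N:8]=[CH:5]/[O:6][c:4]1ccccc1>>CC[N:8]([CH:5]=[O:6])[c:4]1ccccc1`. An ethyl group sits on N8, a single hydrogen sits on C5, and the phenyl ring is bound to O6 through its carbon C4. What must change? C4-N8 forms and C4-O6 breaks; O6-C5 rises to a double bond, and C5-N8 drops to a single bond. As drawn, from left to right, this step is a Chapman rearrangement.

What could be expected from these structures alone? The forecaster pictured the ring carbon C4 as briefly tetrahedral under attack by N8. It reasoned that the lone pair on N8 would be poorly aligned with the ring. The forecaster argued that the phenyl ring had no group to stabilize negative charge, which it mistakenly pictured building on C4 rather than on the ortho and para carbons. The forecaster concluded that both points would raise the barrier. For the overall energy, the forecaster judged that an amide should lie beneath its imidate isomer. It argued that the new carbon-oxygen double bond and the aryl-nitrogen bond would more than repay the lost aryl ether bond.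

The first thing to pin down is what a barrier is counted from: barriers are counted from the reactant at its lowest located minimum; unless something else is named they are given in electronic energy, in the gas phase, at ωB97M-V/def2-TZVP//B3LYP-D3(BJ)/def2-SVP. On that footing the calculation arrives at a barrier in electronic energy above the reactant at its lowest located minimum at ωB97M-V/def2-TZVP//B3LYP-D3(BJ)/def2-SVP in the gas phase that comes to 45.0 kcal/mol. The blind forecast of 40.0 kcal/mol for the barrier in electronic energy above the reactant at its lowest located minimum at ωB97M-V/def2-TZVP//B3LYP-D3(BJ)/def2-SVP in the gas phase lies 5.0 kcal/mol under the calculated value.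

Is a bare electronic energy enough? Zero-point energy is the vibrational energy that a molecule keeps even in its lowest state. With that term the saddle point stands at a barrier in electronic energy with zero-point energy above the reactant at its lowest located minimum at ωB97M-V/def2-TZVP//B3LYP-D3(BJ)/def2-SVP in the gas phase that comes to 43.0 kcal/mol. Next comes a barrier in enthalpy above the reactant at its lowest located minimum at ωB97M-V/def2-TZVP//B3LYP-D3(BJ)/def2-SVP in the gas phase that comes to 43.0 kcal/mol. And the free energy? The calculation reaches a barrier in free energy (harmonic, 1 atm) above the reactant at its lowest located minimum at ωB97M-V/def2-TZVP//B3LYP-D3(BJ)/def2-SVP in the gas phase that comes to 43.4 kcal/mol. What do the low modes do? Their treatment yields a barrier in free energy (low modes after Grimme, 1 atm) above the reactant at its lowest located minimum at ωB97M-V/def2-TZVP//B3LYP-D3(BJ)/def2-SVP in the gas phase that comes to 43.2 kcal/mol. The standard state remains to be checked, and there we find a barrier in free energy (harmonic, 1 M) above the reactant at its lowest located minimum at ωB97M-V/def2-TZVP//B3LYP-D3(BJ)/def2-SVP in the gas phase that comes to 43.4 kcal/mol.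

Does the choice of functional and basis set move the number? Over the same geometries, the barrier in electronic energy above the reactant at its lowest located minimum in the gas phase, always with the saddle point and the minima on both sides as optimised at B3LYP-D3(BJ)/def2-SVP, comes to 45.3 kcal/mol at B3LYP-D3(BJ)/def2-SVP, 43.6 kcal/mol at B3LYP-D3(BJ)/def2-TZVP, 43.3 kcal/mol at PBE0-D3(BJ)/def2-TZVP, 45.0 kcal/mol at ωB97X-D/6-311+G(d,p) and 45.0 kcal/mol at ωB97M-V/def2-TZVP.

What of a surrounding medium? Going from the gas phase to the SMD (solvation model based on density) continuum model of toluene at B3LYP-D3(BJ)/def2-SVP, in electronic energy, lowers the barrier, counted from the reactant at its lowest located minimum, by 1.7 kcal/mol. Going from the gas phase to the SMD (solvation model based on density) continuum model of acetonitrile at B3LYP-D3(BJ)/def2-SVP, in electronic energy, lowers the barrier, counted from the reactant at its lowest located minimum, by 3.2 kcal/mol.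

Where does the step lead? The path closes on a reaction energy in electronic energy between the minima at the two ends of the path at ωB97M-V/def2-TZVP//B3LYP-D3(BJ)/def2-SVP in the gas phase that comes to -18.1 kcal/mol. The separated molecules show a reaction energy in electronic energy between the separate, relaxed molecules of the two sides at ωB97M-V/def2-TZVP//B3LYP-D3(BJ)/def2-SVP in the gas phase that comes to -20.7 kcal/mol. The blind forecast of -17.0 kcal/mol for the reaction energy in electronic energy between the separate, relaxed molecules of the two sides at ωB97M-V/def2-TZVP//B3LYP-D3(BJ)/def2-SVP in the gas phase lies 3.7 kcal/mol over the calculated value.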